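`CO[C:6]([O:5][CH2:2][C:4](c1ccccc1)=[CH2:3])=[S:1]>>CO[C:6](=[O:5])[S:1][CH2:3][C:4](c1ccccc1)=[CH2:2]`

`CO[C:6]([O:5][CH2:2][C:4](C(C)(C)C)=[CH2:3])=[S:1]>>CO[C:6](=[O:5])[S:1][CH2:3][C:4](C(C)(C)C)=[CH2:2]`

The two reactions shown share their class: either one, taken from left to right as drawn, is a [3,3] rearrangement of an O-allylic thiono compound to the S-allylic thiolo compound, drawn as one step.

Both reactions share the chain S1, C6, O5, C2, C4, C3, with a methoxy group on C6. On the left-hand side of the phenyl member and of the tert-butyl member stands the thiono compound: C6 is double-bonded to S1 and single-bonded to O5, O5 is bonded to the methylene carbon C2, and C2 is bonded to C4, which is double-bonded to the terminal methylene carbon C3. On the right-hand side stands the thiolo compound, in which C3 is the methylene carbon bonded to sulfur and C2 is the terminal one. The new bond there is S1-C3, and O5-C2 is gone. C6-O5 rises to a double bond, and S1-C6 drops to a single bond. C2-C4 rises to a double bond, and C4-C3 drops to a single bond. The one group that is changed is the substituent on C4: a phenyl ring in the phenyl member, a tert-butyl group in the tert-butyl member. On each side it stands directly on C4, an atom whose bonds to C2 and C3 change, and C4 is the neighbour of C2 and C3, the carbon atoms of the lost and the new bond.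

Only the level changes; the reaction energies stay electronic and in the gas phase; one definition serves both members: right-hand side less left-hand side, taken between the reactant and the product, each at its lowest located minimum; lower means further towards the negative; at 1.0 kcal/mol or less apart, two reaction energies are too close to call; the same structures, those optimised at B3LYP-D3(BJ)/def2-SVP, are used at both levels. At B3LYP/def2-SVP the reaction energy of the phenyl member is -13.2 kcal/mol and that of the tert-butyl member -12.5 kcal/mol; neither is named as the lower, since 0.7 kcal/mol is too close to call. At B3LYP-D3(BJ)/def2-SVP, -15.3 kcal/mol is computed as the reaction energy of the phenyl member, -13.7 kcal/mol as that of the tert-butyl member: a difference of 1.6 kcal/mol, and the phenyl member lies lower. The difference, the tert-butyl member's reaction energy less the phenyl member's, is itself a reaction energy: that of a formal exchange, the tert-butyl member's reaction run forwards and the phenyl member's run backwards. Between B3LYP/def2-SVP and B3LYP-D3(BJ)/def2-SVP the shifts in reaction energy are -2.1 kcal/mol for the phenyl member, -1.2 kcal/mol for the tert-butyl member: the difference goes from +0.7 kcal/mol to +1.6 kcal/mol, a change of 0.9 kcal/mol. From 121 reactions of this class 143 pairs were formed and counted: 1.1 kcal/mol is the median size of a difference's change, 1.0 kcal/mol that of a reaction energy's shift; in eight pairs out of ten the change is 2.0 kcal/mol or less; of 73 pairs with a lower member at B3LYP/def2-SVP, that member is still the lower at B3LYP-D3(BJ)/def2-SVP in 40, the other one in 3, and the call is too close in 30; this pair is one of the pairs counted for the class. On a further pair from this class, estimate the difference at B3LYP-D3(BJ)/def2-SVP by the one at B3LYP/def2-SVP; eight times out of ten the two lie within 2.0 kcal/mol; the ranking is kept in 40 of 73 ranked pairs; here the difference is no steadier than a single reaction energy, whose median shift is 1.0 kcal/mol against 1.1 kcal/mol; the 2.0 kcal/mol reflects how the differences scatter, not how accurate either level is. For this pair the rule is off by 0.9 kcal/mol, a miss within the 2.0 kcal/mol that covers eight pairs in ten; no ranking can be given at B3LYP/def2-SVP; at B3LYP-D3(BJ)/def2-SVP the phenyl member is the lower.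

How often such an estimate holds was counted on some computed cases of the class; for further cases it may hold less often.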